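The problem is set as follows. Given the step `C/[C:2]([CH2:6][CH3:1])=[NH+:8]/[CH2-:7]>>C[C:2](=[CH2:6])[NH:8][CH2:7][CH3:1]`, in which a methyl group changes its place inside one molecule, how high is the barrier, and what kind of transition state does the step have, judged by how far the forming and the breaking bond have changed there? On the convention of the answer: barriers are counted from the reactant as the data set optimised it on its own; unless something else is named they are given in electronic energy, in the gas phase, at B3LYP-D3/TZVP. The RGD1 data set gives the energies, at B3LYP-D3/TZVP; ours, on the set's geometries, are the bond orders and charges, at B3LYP-D3(BJ)/def2-SVP; the set assigned the saddle point to this reaction with a trained classifier, and it reports no path followed from it at a DFT level. The data set lists this step in the opposite direction: the side told here as the reactant is the one that it lists as the product, and the barrier told here is counted from the data set's own energies of the saddle point and of that side.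

The solution begins with the drawn structures. The reactant `[CH2-:7]/[NH+:8]=[C:2](/C)[CH2:6][CH3:1]` carries two formal charges side by side: a negative one on the terminal methylene carbon C7 and a positive one on N8, which is drawn with a double bond to C2. C2 bears a methyl group and an ethyl group, and the ethyl group consists of C6 and the methyl carbon C1. The product `[CH2:6]=[C:2](C)[NH:8][CH2:7][CH3:1]` is drawn without formal charges. In it C1 is attached to C7, so that nitrogen carries an ethyl group, and C2-C6 rises to a double bond while C2-N8 drops to a single bond. Between the two structures C1-C6 breaks and C7-C1 forms. The atoms C1, C6, C2, N8 and C7 make up a ring of five at the saddle point.

What has to be decided next is the cost of handing a carbon atom from C6 to C7. The forecaster reasoned that the loss of charge separation should give the step a strong driving force. It reasoned that a migrating methyl carbon would have to be bonded in part to both termini at once. The forecaster argued that such a shift should be harder than a hydrogen shift, because a carbon atom would need directional bonds to both ends. It thought that the span of the framework would force a puckered geometry, and it expected the barrier to be high in spite of the driving force. For the geometry, the forecaster expected the breaking bond to be stretched beyond a normal single bond. It reasoned that the forming bond should be the longer of the two, because the carbanion end would have to reorganise.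

The calculation gives a barrier in electronic energy at B3LYP-D3/TZVP in the gas phase (above the reactant as the data set optimised it on its own) that comes to 47.3 kcal/mol. On the height of the barrier: the blind forecast of 39.0 kcal/mol for the barrier in electronic energy at B3LYP-D3/TZVP in the gas phase (above the reactant as the data set optimised it on its own) lies 8.3 kcal/mol under the calculated value. For the balance of the two sides the calculation gives a -31.9 kcal/mol reaction energy in electronic energy at B3LYP-D3/TZVP in the gas phase (between the molecules of the two sides, each as the data set optimised it on its own). The way back meets a reverse barrier in electronic energy at B3LYP-D3/TZVP in the gas phase (above the product as the data set optimised it on its own) that comes to 79.2 kcal/mol.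

The geometry of the saddle point is the next question. On the two distances to the migrating carbon: C1-C6 at the transition state, 2.24 Å, is shorter than C7-C1, 2.44 Å. On the breaking bond: the blind forecast of 2.10 Å for C1-C6 at the transition state is 0.14 Å shorter than the calculated value and counts as a hit. On the forming bond: the forecast of 2.25 Å for C7-C1 is 0.19 Å shorter than the calculated value.

Distances alone do not say how much bonding is present, and for that a definition is needed: bond orders are Wiberg bond orders in the IAO basis and charges are IAO charges, at B3LYP-D3(BJ)/def2-SVP on the data set's geometries. The migrating carbon shows a C1-C6 bond order of 0.47 at the transition state and a C7-C1 bond order of 0.45. In the framework of the ring the calculation finds a C2-C6 bond order of 1.45 and a C7-N8 bond order of 1.28. On how far each of the two bonds to the migrating carbon has come: C1-C6 has made 53% of its change in bond order, and C7-C1 has made 43% of its change in bond order. The charges on the three carbon atoms concerned are -0.47 e on C1, -0.30 e on C6 and -0.28 e on C7.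

The last question is the kind of transition state. As a single figure for both bonds: on average the two forming and breaking bonds stand at 48% of their change in bond order. By that measure, this is a central transition state.

Answer: a barrier of 47.3 kcal/mol in electronic energy at B3LYP-D3/TZVP in the gas phase (above the reactant as the data set optimised it on its own); a central transition state.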